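The question is which bonds change in `C[C:6](=[O:4])[C@@H:3](CC#N)[Si:1](C)(C)C>>C/[C:6]([O:4][Si:1](C)(C)C)=[CH:3]/CC#N` and what barrier the step has. C3 carries four different groups: a hydrogen, a cyanomethyl group, a trimethylsilyl group attached through Si1, and an acetyl group whose carbonyl carbon is C6. C6 bears a methyl group and is double-bonded to O4, and O4 has no other neighbour, so the reactant is a ketone with silicon on the carbon beside its carbonyl group. Si1 carries three methyl groups besides its bond to C3. As drawn, from left to right, this step is a 1,3-shift of a silyl group from carbon to oxygen.

Four labelled atoms take part, and in the reactant they form the chain Si1, C3, C6, O4. Si1-C3 breaks. Si1-O4 forms. C3-C6 rises to a double bond, and C6-O4 drops to a single bond. The three methyl groups stay on Si1, the methyl group stays on C6, and the hydrogen and the cyanomethyl group stay on C3. The cyano group at the end of that side chain has no bond that changes. Neither species holds a ring or a formal charge.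

The product is a silyl enol ether, and the new bond Si1-O4 and the double bond C3-C6 are what is new in it. O4 now bears C6 and Si1, and C3 now bears only the hydrogen and the cyanomethyl group besides C6. The stereocentre drawn at C3 in the reactant has no counterpart in the product, whose double bond is drawn with the methyl group on C6 trans to the cyanomethyl group on C3.

Electronic energies in the gas phase, barriers from the reactant at its lowest located minimum; both levels on geometries from B3LYP-D3(BJ)/def2-SVP. This step's barrier reads 38.7 kcal/mol at B3LYP-D3(BJ)/def2-SVP and 35.1 kcal/mol at ωB97M-V/def2-TZVP, a move by -3.6 kcal/mol. Over 83 steps of the class, computed alike, that change has a median of -3.5 kcal/mol; its middle eight tenths run from -4.1 kcal/mol to -2.8 kcal/mol: this step lies inside that span. Add the class's median to a barrier at B3LYP-D3(BJ)/def2-SVP: in eight of ten or more of these steps the sum lay within 0.7 kcal/mol of the barrier at ωB97M-V/def2-TZVP; on a next step of the class allow for as much. For this step too the sum came within the allowance: 35.2 kcal/mol, 0.1 kcal/mol from its barrier at ωB97M-V/def2-TZVP; taken as it is, the barrier at B3LYP-D3(BJ)/def2-SVP misses that at ωB97M-V/def2-TZVP by 3.6 kcal/mol; this step is itself among the 83 steps counted.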